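`C[N:3]=[N+:7]=[N-:1].COC(=O)[C:9](OC(C)=O)=[CH2:5]`

Two bonds have to be made here: N3-C9 forms between the methylated nitrogen of one partner and the substituted alkene carbon of the other, and N1-C5 forms between the terminal nitrogen and the methylene end of the alkene. As drawn, none of the bonds of the reactants breaks; in the same step N3-N7 drops to a single bond and C9-C5 drops to a single bond.

One reactant is methyl azide, `C[N:3]=[N+:7]=[N-:1]`, a chain of three nitrogens in which N3 carries the methyl group, N7 in the middle bears the formal positive charge and N1 at the end bears the formal negative charge. The other reactant, `COC(=O)[C:9](OC(C)=O)=[CH2:5]`, is an alkene with two different ends. C5 is a methylene carbon with two hydrogens. C9 carries two groups, an acetoxy group bound through its oxygen and a methyl ester group bound through its carbonyl carbon. Both groups sit directly on a reacting atom, as does the methyl group on N3.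

The product is `COC(=O)[C@:9]1(OC(C)=O)[N:3](C)[N:7]=[N:1][CH2:5]1`. It holds a five-membered ring of three nitrogens and two carbons, running N3, N7, N1, C5, C9 and back to N3. In this ring N7 and N1 are joined by a double bond as drawn, and N3 is a neutral ring nitrogen that keeps its methyl group. C5 is now the ring methylene, bonded to N1 and C9. C9 is a ring carbon with four different neighbours: N3, C5, the oxygen of the acetoxy group and the carbon of the ester group. Both groups stay on it, and the structure is drawn with one defined configuration at this centre. The formal charges of the azide unit are gone in the product, which is drawn neutral at every atom.

As drawn, this reaction is a 1,3-dipolar cycloaddition of an azide to an alkene; a card of that class is counted over 47 such reactions that we have computed ourselves, each with a path that joins its two ends; all of them are computed here along the path that bonds the substituted carbon of the alkene to the substituted nitrogen of the azide, and pair an azide with a 1,1-disubstituted alkene. Energies are electronic energies at ωB97M-V/def2-TZVP//B3LYP-D3(BJ)/def2-SVP in the gas phase; a barrier counts from the separated molecules. Eight of ten barriers of the card lie between 16.1 kcal/mol and 21.1 kcal/mol; the median is 18.1 kcal/mol. Tried on its own members, each left out in turn, the median of the others misses the calculated barrier by 2.1 kcal/mol on the mean; 57% of these estimates lie within two kcal/mol. The card's estimate for this reaction, made without it, comes to 18.3 kcal/mol. The calculation gives a barrier of 16.7 kcal/mol. Against the card's middle eight tenths this barrier lies inside the span. The estimate is 1.6 kcal/mol too high; this miss is about as large as the card's mean error, 2.1 kcal/mol. At the saddle point, N3-C9 measures 2.15 Å to 2.27 Å in eight of ten of the card's reactions, 2.20 Å by the card's estimate and 2.15 Å in the calculation; N1-C5 measures 1.99 Å to 2.12 Å in eight of ten of the card's reactions, 2.06 Å by the card's estimate and 2.07 Å in the calculation. Judged by how far the bond changes have come, the transition state is early.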